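I start with the ring of six reacting atoms at the saddle point of this step: `C/[CH:6]=[CH:4]/[CH:2]=[CH:9]/Cl.FC(F)(F)c1cccc([CH:1]=[O:8])c1>>C[C@@H:6]1[CH:4]=[CH:2][C@H:9](Cl)[C@H:1](c2cccc(C(F)(F)F)c2)[O:8]1`. I walk round it: C9, C2, C4, C6, O8, C1. The saddle point is endo. The step drawn here, read from left to right, is a hetero-Diels-Alder reaction of a diene with a heterodienophile.

Now I read the drawing. The chain carries a chlorine on C9 and a methyl group on C6. The aldehyde carbon C1 carries the aryl group with its trifluoromethyl substituent. Two bonds form: C9-C1 and C6-O8. C2-C4 rises to a double bond. C9-C2, C4-C6 and C1-O8 each drop to a single bond. The product is a six-membered ring that holds O8, and its one remaining double bond joins C2 and C4.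

I fix the structures next. The saddle point and the minima on both sides were optimised at B3LYP-D3(BJ)/def2-SVP. Every other level here is a single point on those structures. So two questions are open. How high is the barrier at the geometry's own level? And how far does that number differ from level to level?

What follows is electronic energy at B3LYP-D3(BJ)/def2-SVP in the gas phase, with each barrier counted from the separated molecules, wherever nothing else is named. The calculation gives a barrier of 15.1 kcal/mol above the separated molecules, in electronic energy at B3LYP-D3(BJ)/def2-SVP in the gas phase. Between the two sides stands a reaction energy of -23.2 kcal/mol between the separate, relaxed molecules of the two sides, in electronic energy at B3LYP-D3(BJ)/def2-SVP in the gas phase.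

I keep the functional and change the basis set. The same structures now carry a barrier of 15.8 kcal/mol above the separated molecules, in electronic energy at B3LYP-D3(BJ)/6-31G(d)//B3LYP-D3(BJ)/def2-SVP in the gas phase. For the two sides I get a reaction energy of -22.8 kcal/mol between the separate, relaxed molecules of the two sides, in electronic energy at B3LYP-D3(BJ)/6-31G(d)//B3LYP-D3(BJ)/def2-SVP in the gas phase. Going from B3LYP-D3(BJ)/def2-SVP to B3LYP-D3(BJ)/6-31G(d)//B3LYP-D3(BJ)/def2-SVP, in electronic energy in the gas phase, moves the barrier, counted from the separated molecules, by 0.7 kcal/mol: the two values count as about the same.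

Now I keep that basis set and change the functional. Here the saddle point stands at a barrier of 17.9 kcal/mol above the separated molecules, in electronic energy at M06-2X/6-31G(d)//B3LYP-D3(BJ)/def2-SVP in the gas phase. The two sides come to a reaction energy of -29.6 kcal/mol between the separate, relaxed molecules of the two sides, in electronic energy at M06-2X/6-31G(d)//B3LYP-D3(BJ)/def2-SVP in the gas phase. Going from B3LYP-D3(BJ)/def2-SVP to M06-2X/6-31G(d)//B3LYP-D3(BJ)/def2-SVP, in electronic energy in the gas phase, raises the barrier, counted from the separated molecules, by 2.8 kcal/mol.

One level remains, with a new functional and a new basis set. On these structures I read a barrier of 20.7 kcal/mol above the separated molecules, in electronic energy at ωB97X-D/6-311+G(d,p)//B3LYP-D3(BJ)/def2-SVP in the gas phase. The two sides stand at a reaction energy of -24.8 kcal/mol between the separate, relaxed molecules of the two sides, in electronic energy at ωB97X-D/6-311+G(d,p)//B3LYP-D3(BJ)/def2-SVP in the gas phase. Going from B3LYP-D3(BJ)/def2-SVP to ωB97X-D/6-311+G(d,p)//B3LYP-D3(BJ)/def2-SVP, in electronic energy in the gas phase, raises the barrier, counted from the separated molecules, by 5.6 kcal/mol.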